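In `COC(=O)C[N+:6](=[CH2:2])[O-:5]` the carbon C2 is a bare methylene end, double-bonded to the positively charged N6; that nitrogen also bears the negatively charged O5 and a methylene group carrying a methyl ester. In `O=[N+]([O-])[CH:3]=[CH2:4]` the carbon C3 carries the nitro group and C4 is a methylene end. The step as drawn is `COC(=O)C[N+:6](=[CH2:2])[O-:5].O=[N+]([O-])[CH:3]=[CH2:4]>>COC(=O)C[N:6]1[CH2:2][C@H:3]([N+](=O)[O-])[CH2:4][O:5]1`. The step drawn here, read from left to right, is a 1,3-dipolar cycloaddition of a nitrone to an alkene. Two bonds form, C2-C3 and O5-C4, while C2-N6 and C3-C4 each drop to a single bond. The product holds a five-membered ring of N6, C2, C3, C4 and O5, with the nitro group on C3.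

The forecaster reasoned that the nitro group would make the alkene electron-poor, with its lowest empty orbital on C4. It expected the oxygen-rich highest occupied orbital of the nitrone to suit that end, so the addition should be fairly facile. The forecaster also reasoned that the nitro alkene would have a barrier below that of an unactivated alkene. For the overall energy, the forecaster reasoned that trading two pi bonds for two sigma bonds in a new ring would be strongly exothermic. It expected the weak nitrogen-oxygen bond and the lost conjugation of the nitro group to temper this.

The setting, unless another is named: electronic energy, ωB97M-V/def2-TZVP//B3LYP-D3(BJ)/def2-SVP, the gas phase, with a barrier measured from the separated molecules. The path computed for this step runs through the exo saddle point, though the endo one is lower in energy. The calculation places the saddle point at a 4.9 kcal/mol barrier at ωB97M-V/def2-TZVP//B3LYP-D3(BJ)/def2-SVP in the gas phase, in electronic energy, above the separated molecules. On the height of this climb, the blind forecast of 13.0 kcal/mol for the barrier in electronic energy above the separated molecules at ωB97M-V/def2-TZVP//B3LYP-D3(BJ)/def2-SVP in the gas phase turned out 8.1 kcal/mol too high.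

That figure is the first of several for one and the same saddle point. The next rung of the ladder is a 6.6 kcal/mol barrier at ωB97M-V/def2-TZVP//B3LYP-D3(BJ)/def2-SVP in the gas phase, in electronic energy with zero-point energy, above the separated molecules. Enthalpy comes after it, with a 5.9 kcal/mol barrier at ωB97M-V/def2-TZVP//B3LYP-D3(BJ)/def2-SVP in the gas phase, in enthalpy, above the separated molecules. The free energy then appears as a 19.3 kcal/mol barrier at ωB97M-V/def2-TZVP//B3LYP-D3(BJ)/def2-SVP in the gas phase, in free energy (harmonic, 1 atm), above the separated molecules. The same passage, taken at the geometry's own method, reads as follows in clause form: going from electronic energy to free energy (harmonic, 1 atm) at B3LYP-D3(BJ)/def2-SVP in the gas phase raises the barrier, counted from the separated molecules, by 14.4 kcal/mol.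

The treatment of low modes after Grimme gives each vibration an entropy between that of a harmonic oscillator and that of a free rotor, closer to the rotor the softer the vibration, and it leaves zero-point energy and enthalpy harmonic. This treatment yields a 20.0 kcal/mol barrier at ωB97M-V/def2-TZVP//B3LYP-D3(BJ)/def2-SVP in the gas phase, in free energy (low modes after Grimme, 1 atm), above the separated molecules. The standard state is the remaining choice. For the harmonic treatment it brings a 17.4 kcal/mol barrier at ωB97M-V/def2-TZVP//B3LYP-D3(BJ)/def2-SVP in the gas phase, in free energy (harmonic, 1 M), above the separated molecules. For the low-mode treatment it brings an 18.2 kcal/mol barrier at ωB97M-V/def2-TZVP//B3LYP-D3(BJ)/def2-SVP in the gas phase, in free energy (low modes after Grimme, 1 M), above the separated molecules.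

The path ends with a -32.3 kcal/mol reaction energy at ωB97M-V/def2-TZVP//B3LYP-D3(BJ)/def2-SVP in the gas phase, in electronic energy, between the minima at the two ends of the path. The calculation also has a -26.0 kcal/mol reaction energy at B3LYP-D3(BJ)/def2-SVP in the gas phase, in electronic energy, between the minima at the two ends of the path. Beside these stands a -37.2 kcal/mol reaction energy at ωB97M-V/def2-TZVP//B3LYP-D3(BJ)/def2-SVP in the gas phase, in electronic energy, between the separate, relaxed molecules of the two sides. The blind forecast of -30.0 kcal/mol for the reaction energy in electronic energy between the separate, relaxed molecules of the two sides at ωB97M-V/def2-TZVP//B3LYP-D3(BJ)/def2-SVP in the gas phase turned out 7.2 kcal/mol too high.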